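`C[C:6](=[O:4])[N:3](C)[Si:5](C)(C)c1ccoc1>>C/[C:6]([O:4][Si:5](C)(C)c1ccoc1)=[N:3]\C`

`C[C:6](=[O:4])[N:3](C)[Si:5](C)(C)C(F)(F)F>>C/[C:6]([O:4][Si:5](C)(C)C(F)(F)F)=[N:3]\C`

Each of the two reactions drawn here, read from left to right, is a 1,3-shift of a silyl group from nitrogen to oxygen.

One thing changes between the 3-furyl member and the trifluoromethyl member: the group on Si5. In the 3-furyl member that group is a five-membered furan ring, joined to Si5 through a ring carbon that is one atom removed from the ring oxygen. In the trifluoromethyl member it is a single carbon carrying three fluorines. Everything else is shared. Each reactant is an acetamide with a silyl group on its nitrogen: N3 carries a methyl group and Si5, C6 carries a methyl group and the carbonyl oxygen O4, and Si5 holds two methyl groups besides the varied group. In both reactions the Si5-O4 bond forms and the Si5-N3 bond breaks. N3-C6 rises to a double bond, and C6-O4 drops to a single bond. The varied group stands directly on Si5, the atom that swaps one partner for another, and it is bonded to neither N3 nor O4. Its own bonds stay as drawn. Each product is a silyl imidate: O4 now links C6 to Si5, and N3 keeps its methyl group.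

Both members' barriers are counted from the reactant at its lowest located minimum; no lower barrier is named where the two lie within 1.0 kcal/mol; the geometries come from the gas phase for both media; the numbers compared are electronic energies at B3LYP-D3(BJ)/def2-SVP.

The 3-furyl member's barrier stands at 18.3 kcal/mol and the trifluoromethyl member's at 15.8 kcal/mol in the gas phase: the two lie 2.5 kcal/mol apart, and the trifluoromethyl member has the lower barrier.

For the 3-furyl member the barrier in a conductor-like polarizable continuum model of acetonitrile is 18.2 kcal/mol, for the trifluoromethyl member it is 15.4 kcal/mol, a gap of 2.8 kcal/mol with the trifluoromethyl member as the lower.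

Going from the gas phase to the conductor-like model of acetonitrile, the barrier of the 3-furyl member moves by -0.1 kcal/mol, that of the trifluoromethyl member by -0.4 kcal/mol; the gap between the two, counted as the trifluoromethyl member's barrier less the 3-furyl member's, changes from -2.5 kcal/mol to -2.8 kcal/mol, by 0.3 kcal/mol.

Across 244 counted pairs of 171 reactions in this class, 0.8 kcal/mol is the median size of a barrier's move and 0.2 kcal/mol that of a gap's; eight of ten gaps move by 0.5 kcal/mol or less; where the gap is called in the gas phase, in 162 pairs, the order holds in the conductor-like model of acetonitrile in 152, turns in none and is too close to call in 10; this pair is one of those counted.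

For a further pair of this class, the gap in the conductor-like model of acetonitrile is usually found within 0.5 kcal/mol of the gap in the gas phase; a single barrier is another matter: its median move, 0.8 kcal/mol, is at least twice the gap's, 0.2 kcal/mol; the 0.5 kcal/mol comes from the spread of the gaps' moves and holds nothing of the error of the continuum model.

This pair's gap moves by 0.3 kcal/mol, within the 0.5 kcal/mol that eight of ten keep; and the order stands: the lower barrier is the trifluoromethyl member's in the gas phase and in the conductor-like model of acetonitrile.

How often such an estimate holds was counted on some computed cases of the class; for further cases it may hold less often.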